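In `CC/[N:5]=[C:7](\C)[O:4][C:1](C)=O>>CC[N:5]([C:7](C)=[O:4])[C:1](C)=O`, the bond to be made is N5-C1 and the bond to be broken is O4-C1. Two further bonds change their order in the same step: C7-O4 rises to a double bond and C7-N5 drops to a single bond.

Take the reactant `CC/[N:5]=[C:7](\C)[O:4][C:1](C)=O` atom by atom. N5 bears the ethyl group and is doubly bonded to C7. C7 bears a methyl group and is singly bonded to O4. O4 links C7 to C1, and C1 is the carbonyl carbon of an acetyl group. The oxygen of that carbonyl carries no label, and its bond to C1 is drawn double on both sides of the arrow. The four labelled atoms thus form an open chain, N5 to C7 to O4 to C1, and the new bond joins the two ends of that chain. N5 and O4 are both attached to C7, so the acetyl group passes from one neighbour of C7 to the other.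

In the product `CC[N:5]([C:7](C)=[O:4])[C:1](C)=O`, N5 bears three carbon atoms: that of the ethyl group, C1 and C7. C7 is now a carbonyl carbon, with O4 as its oxygen and its methyl group still in place. Both C1 and C7 are now acetyl carbons, so the two groups on N5 are alike as drawn, and the labels alone tell them apart. The carbon-nitrogen double bond of the reactant is gone, and a second carbonyl group stands in its place. No bond to hydrogen changes, and no atom enters or leaves: the product is an isomer of the reactant. What the drawings cannot tell is the cost of passing the saddle point between these two structures.

No structure was relaxed in a solvent: each number there rests on single points at the gas-phase geometries and is set against the gas phase; energies are electronic, at B3LYP-D3(BJ)/def2-SVP, the barrier counted from the minimum at the reactant end of the path; 0.5 kcal/mol or less counts as about the same. The calculation finds a barrier of 16.5 kcal/mol in the gas phase for this acetyl shift. Acetonitrile lowers the barrier by 1.3 kcal/mol in the conductor-like model and lowers it by 1.6 kcal/mol in SMD. Toluene lowers the barrier by 0.7 kcal/mol in the conductor-like model and lowers it by 1.2 kcal/mol in SMD. Of the two solvents in the conductor-like model, acetonitrile gives the lower barrier, by 0.6 kcal/mol. Charges are IAO charges. The labelled atoms are, as drawn, the imine nitrogen N5, the imine carbon C7, the bridging oxygen O4 and the acetyl carbon C1: N5-C1 forms, O4-C1 breaks, C7-O4 rises to a double bond and C7-N5 drops to a single bond. At the transition state the labelled atoms bear about as much charge, signs aside, as at the reactant end of the path. In every 100 steps computed alike whose labelled atoms bear about as much charge, signs aside, at the transition state, acetonitrile in the conductor-like model lowers the barrier in 51, raises it in 16 and leaves it about the same in 33: this step belongs to the 51 with the lower barrier; in SMD acetonitrile lowers this step's barrier.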